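We put the step on the board: `[C@H]1(C(C)(C)O)CC[C@@H](CC1)NC(=O)c1cnc2cc(c[n:4]c2c1)OC.[CH3:8][Cl:5]>>c12c([n+:4]([CH3:8])cc(OC)c1)cc(C(N[C@H]1CC[C@@H](CC1)C(O)(C)C)=O)cn2.[Cl-:5]`. N4 is a ring nitrogen with two ring neighbours: a ring-fusion carbon, and a carbon bearing hydrogen whose next neighbour carries the methoxy group. The amide with its cyclohexane ring stands on the other ring, which holds the second ring nitrogen. C8 carries three hydrogens and Cl5. Between the two sides N4-C8 forms and C8-Cl5 breaks, and in the products N4 bears a formal positive charge beside a chloride ion. The step is a displacement of halide from an alkyl halide by the ring nitrogen of a pyridine-type ring.

Now, how high is the barrier of this one saddle point? In which kind of energy do we quote it, and from which zero do we count? To begin, we fix our terms: gas-phase electronic energy is meant, counted from the separate molecules, where nothing else is named. Both geometries and energies are those of a neural network potential named OrbMol v2. Our first number for the saddle point is a barrier that comes to 29.4 kcal/mol in electronic energy above the separated molecules. The path started from one starting conformer.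

What happens when we leave the bare electronic energy? The treatment of low modes after Grimme gives each vibration an entropy between that of a harmonic oscillator and that of a free rotor, the softer the vibration the closer to the rotor, while zero-point energy and enthalpy stay harmonic. On the scale of free energy (low modes treated after Grimme, 1 atm and 298 K), the barrier from the separated molecules stands 13.1 kcal/mol above its value in electronic energy. Our second number goes on the board as a barrier that comes to 42.5 kcal/mol in free energy above the separated molecules.

From where do we count, though? Two partners offer two zeros: the separate molecules, or the pair that they form. Back in electronic energy, our third number is a barrier that comes to 33.6 kcal/mol in electronic energy above the complex of the two partners. The electronic barrier is 4.2 kcal/mol higher from the complex of the two partners than from the separate molecules. In free energy, the fourth number on the board is a barrier that comes to 36.0 kcal/mol in free energy above the partners' complex. The potential approximates ωB97M-V in def2-TZVPD.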